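`C[C:6](=[CH2:1])/[CH:5]=[CH:4]/Cl.N#C/[CH:3]=[CH:7]/Cl`

I start with the ring of six reacting atoms at the saddle point: C1, C6, C5, C4, C7, C3. The calculation has it endo. I read it from the two molecules. The diene is `C[C:6](=[CH2:1])/[CH:5]=[CH:4]/Cl`. It carries a methyl group on C6 and a chlorine on C4. Its partner is `N#C/[CH:3]=[CH:7]/Cl`, with the cyano group on C3 and a chlorine on C7.

Now the bonds. C1-C3 forms. C4-C7 forms. That closes the product, `C[C:6]1=[CH:5][C@@H:4](Cl)[C@H:7](Cl)[C@@H:3](C#N)[CH2:1]1`. Inside the diene, C1-C6 drops to a single bond and C5-C4 drops to a single bond. Between them, C6-C5 rises to a double bond. In the partner, C3-C7 drops to a single bond. I have six changes and I commit to that list.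

The saddle point and the minima on both sides were optimised at B3LYP-D3(BJ)/def2-SVP. Every other level here is a single point on those geometries. What do I want to learn? How high is the barrier, and what does each other level do to it? I need a convention before any energy: barriers are counted from the separated molecules; unless something else is named they are given in electronic energy, in the gas phase, at B3LYP-D3(BJ)/def2-SVP.

I take the shifts one level at a time, name by name. I begin with one family, in two basis sets. In electronic energy in the gas phase, the change from B3LYP-D3(BJ)/def2-SVP to M06-2X/6-311+G(d,p)//B3LYP-D3(BJ)/def2-SVP raises the barrier, counted from the separated molecules, by 3.5 kcal/mol. With the other basis set, in electronic energy in the gas phase, the change from B3LYP-D3(BJ)/def2-SVP to M06-2X/def2-TZVP//B3LYP-D3(BJ)/def2-SVP raises the barrier, counted from the separated molecules, by 6.6 kcal/mol.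

I move on to the next family of names. In electronic energy in the gas phase, the change from B3LYP-D3(BJ)/def2-SVP to ωB97X-D/6-311+G(d,p)//B3LYP-D3(BJ)/def2-SVP raises the barrier, counted from the separated molecules, by 6.6 kcal/mol. Then its second basis set: in electronic energy in the gas phase, the change from B3LYP-D3(BJ)/def2-SVP to ωB97X-D/def2-TZVP//B3LYP-D3(BJ)/def2-SVP raises the barrier, counted from the separated molecules, by 9.3 kcal/mol. One level remains. In electronic energy in the gas phase, the change from B3LYP-D3(BJ)/def2-SVP to ωB97M-V/def2-TZVP//B3LYP-D3(BJ)/def2-SVP raises the barrier, counted from the separated molecules, by 7.0 kcal/mol.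

Those are the shifts. What are the barriers themselves, for this one saddle point? On the geometries optimised at B3LYP-D3(BJ)/def2-SVP, the saddle point's and those of the minima on both sides, the barrier in electronic energy above the separated molecules in the gas phase comes to 13.2 kcal/mol at B3LYP-D3(BJ)/def2-SVP, 16.7 kcal/mol at M06-2X/6-311+G(d,p), 19.8 kcal/mol at M06-2X/def2-TZVP, 20.2 kcal/mol at ωB97M-V/def2-TZVP, 19.8 kcal/mol at ωB97X-D/6-311+G(d,p) and 22.5 kcal/mol at ωB97X-D/def2-TZVP.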